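Two new bonds have to be made in `CCC(=O)/[CH:9]=[S+:1]/[O-:8].C[C:6]#[C:7]Br>>CCC(=O)[C@@H:9]1[S:1][O:8][C:6](C)=[C:7]1Br`: C9-C7 and O8-C6. C9-S1 drops to a single bond, and C7-C6, a triple bond on the left, is a double bond on the right. Every atom joined on the left stays joined on the right, so nothing comes apart in the drawing. The sulfine `CCC(=O)/[CH:9]=[S+:1]/[O-:8]` carries the carbonyl side chain on C9, with S1 between C9 and O8, and formal charges on S1 and O8. The alkyne `C[C:6]#[C:7]Br` carries a methyl group on C6 and bromine on C7. So C9 ends up bonded to the bromine-bearing carbon, and O8 to the methyl-bearing carbon. Closing both bonds gives a ring of five atoms: C9, S1, O8, C6 and C7.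

The step drawn here, read from left to right, is a 1,3-dipolar cycloaddition of a sulfine (a thiocarbonyl oxide) to an alkyne. This sulfine has two forms, and this step starts from the one with the larger group on carbon across from the oxygen; its barrier and reaction energy count from that form alone. The saddle point is s-trans, with the oxygen of the carbonyl group on C9 on the side of its bond to C9 away from the double bond C9-S1.

Three things matter before anyone orders the alkyne. How high is the climb to this saddle point? Does that figure move when the energy method changes on the very same geometries? Where does the step end up?

To put a number on the climb, the level is ωB97M-V/def2-TZVP//B3LYP-D3(BJ)/def2-SVP in the gas phase, the energies are given in electronic energy and a barrier is counted from the separated molecules, unless something else is named. The calculation finds a 21.1 kcal/mol barrier at ωB97M-V/def2-TZVP//B3LYP-D3(BJ)/def2-SVP in the gas phase, in electronic energy, above the separated molecules for this saddle point.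

Now keep the geometries and change the method. Side by side, the barrier in electronic energy above the separated molecules in the gas phase, always with the saddle point and the minima on both sides as optimised at B3LYP-D3(BJ)/def2-SVP, comes to 11.2 kcal/mol at B3LYP-D3(BJ)/def2-SVP, 17.3 kcal/mol at B3LYP-D3(BJ)/def2-TZVP, 17.3 kcal/mol at PBE0-D3(BJ)/def2-TZVP, 24.2 kcal/mol at ωB97X-D/def2-TZVP and 21.1 kcal/mol at ωB97M-V/def2-TZVP. Starting from the method that built the geometries, going from B3LYP-D3(BJ)/def2-SVP to B3LYP-D3(BJ)/def2-TZVP//B3LYP-D3(BJ)/def2-SVP, in electronic energy in the gas phase, raises the barrier, counted from the separated molecules, by 6.1 kcal/mol. Switching the functional as well, going from B3LYP-D3(BJ)/def2-SVP to PBE0-D3(BJ)/def2-TZVP//B3LYP-D3(BJ)/def2-SVP, in electronic energy in the gas phase, raises the barrier, counted from the separated molecules, by 6.1 kcal/mol. For the third comparison, going from B3LYP-D3(BJ)/def2-SVP to ωB97X-D/def2-TZVP//B3LYP-D3(BJ)/def2-SVP, in electronic energy in the gas phase, raises the barrier, counted from the separated molecules, by 13.0 kcal/mol.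

That leaves the other end of the path, the ring itself. The step has a reaction energy of -60.8 kcal/mol at B3LYP-D3(BJ)/def2-SVP in the gas phase, in electronic energy, between the minima at the two ends of the path. The step shows a reaction energy of -53.9 kcal/mol at ωB97M-V/def2-TZVP//B3LYP-D3(BJ)/def2-SVP in the gas phase, in electronic energy, between the minima at the two ends of the path.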